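On seeing the two structures side by side, the forecaster thought of a cycloaddition in which both new bonds would close through a single transition state. Let us put the drawing on the board: `C[C:2]#[N+:6][O-:3].CC(=O)/[CH:1]=[CH:8]/Cl>>CC(=O)[C@H:1]1[O:3][N:6]=[C:2](C)[C@@H:8]1Cl`. We need names before we go on: partner A is `C[C:2]#[N+:6][O-:3]`, which bears C2, O3 and N6, and partner B is `CC(=O)/[CH:1]=[CH:8]/Cl`, which bears C1 and C8. Reading the drawing only, C2-C8 forms and O3-C1 forms, and the product carries a five-membered ring made of C1, O3, N6, C2 and C8. The chlorine stays on C8 and the acetyl group stays on C1.

Now the reasoning behind the guesses. The forecaster mistook C2 for the nucleophilic end of its molecule, which in a nitrile oxide is the oxygen, and reasoned that C8 would be the electrophilic end of the enone. It reasoned that the carbon-carbon contact should therefore be the tighter one at the saddle point. By the same mistake the forecaster took the oxygen for the weaker nucleophile rather than the stronger, and it thought that C1 would be the weaker electrophile, so that the carbon-oxygen contact would stay longer. On the energy side, the forecaster assumed that the acetyl group and the chlorine would help the two molecules interact and that the electronic climb should stay low. It reasoned further that joining two molecules into one would cost entropy, and that this cost should be stacked on top of the electronic part. As to position, the forecaster argued that long forming bonds and an exergonic reaction should place the saddle point near the reactant side.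

So much for what can be said from the drawing; we turn to the optimised saddle point. The reacting atoms form a ring of five atoms there, with the acetyl carbonyl group s-cis to the reacting double bond beside it, and the vibrational analysis shows a single imaginary frequency of 448i cm-1. We start with the carbon-carbon contact, where the geometry has a C2-C8 distance of 2.11 Å at the transition state. The forecast of 2.18 Å for C2-C8 came out 0.07 Å too long, which counts as a hit. At the other end of the ring we find an O3-C1 distance of 2.33 Å. For this oxygen contact, the forecast of 2.42 Å for O3-C1 came out 0.09 Å too long, which counts as a hit.

Before we ask how much bonding those distances carry, a word on definitions: the bond orders are of Wiberg's kind, in the IAO basis and the charges are IAO charges, at B3LYP-D3(BJ)/def2-SVP. With that settled, C2-C8 has covered 35% of the way to its product bond order at the transition state, and O3-C1 has covered 22% of the way to its product bond order. We can also write on the board that on average the two forming bonds stand at 28% of their change in bond order. On the question of where the saddle point lies along the path, the blind forecast that the transition state would be early holds: this is an early transition state.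

Next the direction of electron flow between the two molecules. The frontier orbitals say that the gap from the HOMO of partner A to the LUMO of partner B at B3LYP-D3(BJ)/def2-SVP, 4.9 eV, is smaller than the gap from the HOMO of partner B to the LUMO of partner A at B3LYP-D3(BJ)/def2-SVP, 7.8 eV. In the charges, partner A has given up 0.06 e of charge at the transition state.

Now the energies, and first the convention: what follows is free energy (low modes after Grimme, 1 atm) at ωB97M-V/def2-TZVP on geometries from B3LYP-D3(BJ)/def2-SVP in the gas phase wherever nothing else is named, with each barrier counted from the separated molecules. We begin by asking what it costs to bend each molecule into shape and what the two get back from each other. In that decomposition, the 18.9 kcal/mol of electronic energy to distort partner A, the 6.1 kcal/mol of electronic energy to distort partner B and the electronic interaction energy of -18.9 kcal/mol between them add up to the barrier of 6.1 kcal/mol in electronic energy above the separated molecules at B3LYP-D3(BJ)/def2-SVP in the gas phase. For the whole reaction, the thermochemistry yields a reaction energy in free energy (low modes after Grimme, 1 atm) between the separate, relaxed molecules of the two sides at ωB97M-V/def2-TZVP//B3LYP-D3(BJ)/def2-SVP in the gas phase that comes to -30.7 kcal/mol. That leaves the height of the saddle point itself, for which the calculation gives a barrier of 24.2 kcal/mol in free energy (low modes after Grimme, 1 atm) above the separated molecules at ωB97M-V/def2-TZVP//B3LYP-D3(BJ)/def2-SVP in the gas phase. Set against that number, the blind forecast of 22.0 kcal/mol for the barrier in free energy (low modes after Grimme, 1 atm) above the separated molecules at ωB97M-V/def2-TZVP//B3LYP-D3(BJ)/def2-SVP in the gas phase came out 2.2 kcal/mol too low.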